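The step `Fc1ccc([C:3]#[N+:1][CH2-:7])cc1.FC(F)(F)[C:2]#[CH:9]>>Fc1ccc([C:3]2=[N:1][CH2:7][CH:9]=[C:2]2C(F)(F)F)cc1` asks for two new bonds, C3-C2 and C7-C9, and C2-C9 drops to a double bond. The step drawn here, read from left to right, is a 1,3-dipolar cycloaddition of a nitrile ylide to an alkyne.

The nitrile ylide is `[CH2-][N+]#Cc1ccc(F)cc1`, written with its labels as `Fc1ccc([C:3]#[N+:1][CH2-:7])cc1`. Its reacting chain runs from C3 through the central nitrogen N1 to the methylene carbon C7. As drawn, N1 bears the formal positive charge and C7 the formal negative charge. The carbon-nitrogen triple bond of the ylide ends at C3, and C3 bears a para-fluorophenyl group. C7 bears two hydrogens. The alkyne is `FC(F)(F)[C:2]#[CH:9]`, a terminal alkyne: its triple bond is C2-C9, C2 bears the trifluoromethyl group and C9 bears one hydrogen.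

The labels say which end goes to which. C3 is joined to C2, so the carbon with the aryl group becomes bonded to the carbon with the trifluoromethyl group. C7 is joined to C9, so the methylene carbon becomes bonded to the alkyne carbon with the hydrogen. Each of the four carbons C3, C2, C7 and C9 takes part in one of the two new bonds. C3 and C2 thus carry the two substituents of the step, while C7 and C9 carry hydrogens alone.

The product is `Fc1ccc([C:3]2=[N:1][CH2:7][CH:9]=[C:2]2C(F)(F)F)cc1`. It is a neutral molecule, and it holds a five-membered ring with one nitrogen atom. Going round that ring, the atoms run C3, N1, C7, C9, C2 and back to C3. In the drawn product, the formal charges of the ylide are gone, and a carbon-nitrogen double bond stands where the ylide has its triple bond. C7 is now a ring methylene carbon, bonded to N1 and C9 and still bearing its two hydrogens. The alkyne's triple bond appears as the ring double bond C2-C9, with the hydrogen on C9 and the trifluoromethyl group on C2. The aryl group remains on C3, so the two substituents stand on neighbouring ring atoms.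

A bond's progress is the share made of its change in Wiberg bond order from end to end of the path; the energies, electronic, in the gas phase, at B3LYP-D3(BJ)/def2-SVP, count from the complex of the two partners. The barrier comes to 3.3 kcal/mol, the reaction energy to -93.1 kcal/mol. The saddle point in numbers: C3-C2 2.50 Å (bond order 0.17) and C7-C9 2.53 Å (bond order 0.19). 16%: so far, on the mean, the two forming bonds have come at the saddle point; over 46 steps of the class, computed alike, the median is 16%, and the middle eight tenths run from 14% to 20%: this step lies inside that span. Cut in two at their median reaction energy, -91.5 kcal/mol, these steps part so: the more downhill half has its saddle points at a median of 16%, the other half at 17%: in this class the two halves do not part clearly; this step is of the more downhill half. The 87 classes computed alike, cut in three by their median reaction energies: in the most downhill third (-107.9 kcal/mol to -31.5 kcal/mol) the classes' saddle points lie at a median of 27%, in the middle third at 39%, in the third at the uphill end (-9.5 kcal/mol to +39.7 kcal/mol) at 51%; this step's class, at -91.5 kcal/mol, is of the first third; for related steps textbooks know this direction, the more downhill the earlier the saddle point, as the Hammond postulate.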